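`C/[N:2]=[N+:1](\C)[N-:5]c1cccc(Cl)c1.[CH:9]#[CH:7]`

A methyl group stands on N2, a second methyl group stands on N1, and a phenyl ring stands on N5, with a chlorine atom at a meta position of that ring; C7 and C9 carry one hydrogen atom each and no other group. The nitrogen reactant, `C/[N:2]=[N+:1](\C)[N-:5]c1cccc(Cl)c1`, is an open chain of three nitrogen atoms with N1 at its centre and with N2 and N5 at its two ends. As drawn, N2 is doubly bonded to N1, N1 is singly bonded to N5, N1 carries a formal positive charge and N5 a formal negative charge. The molecule as a whole is neutral. The other reactant is ethyne, `[CH:9]#[CH:7]`, in which C7 and C9 are joined by a triple bond. The whole reaction reads `C/[N:2]=[N+:1](\C)[N-:5]c1cccc(Cl)c1.[CH:9]#[CH:7]>>C[N:2]1[N:1](C)[N:5](c2cccc(Cl)c2)[CH:7]=[CH:9]1`. In this single step, N2-C9 forms and N5-C7 forms, so each end of the nitrogen chain becomes bonded to one carbon atom of ethyne. In the same step, N2-N1 drops to a single bond and C9-C7 drops to a double bond. The product, `C[N:2]1[N:1](C)[N:5](c2cccc(Cl)c2)[CH:7]=[CH:9]1`, contains a five-membered ring of three nitrogen atoms and two carbon atoms, with the ring sequence N2, N1, N5, C7, C9. It is drawn with no formal charges, and its one ring double bond joins C7 and C9. Both methyl groups remain in place, on the adjacent ring atoms N2 and N1. The chlorine-bearing phenyl ring remains on N5, the ring atom between N1 and C7. C7 and C9 each keep their hydrogen atom.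

For this reaction's class there is a card, counted over 36 reactions that we computed ourselves; as drawn, each is a 1,3-dipolar cycloaddition of an azimine to an alkyne, and each has a path that joins its two ends; all of them pair an azimine with an internal alkyne or ethyne. A barrier counts from the separated molecules; all energies are electronic, at ωB97M-V/def2-TZVP//B3LYP-D3(BJ)/def2-SVP in the gas phase. The card's barriers have a median of 13.7 kcal/mol; eight of ten lie between 8.0 kcal/mol and 21.5 kcal/mol. The card's test on itself: each member is left out in turn and given the median of the others; the mean absolute error is 3.5 kcal/mol, and 53% of the estimates lie within two kcal/mol. For this reaction the estimate, the median of the other members, is 13.8 kcal/mol. Its calculated barrier is 13.4 kcal/mol. This barrier lies inside the span in which eight of ten of the card's barriers lie. At 0.4 kcal/mol too high, the estimate's miss is smaller than the card's mean error of 3.5 kcal/mol. At the saddle point, for N2-C9 the card's middle eight tenths run from 2.08 Å to 2.20 Å, the card's estimate is 2.16 Å, the calculated length 2.11 Å; for N5-C7 the card's middle eight tenths run from 2.12 Å to 2.22 Å, the card's estimate is 2.19 Å, the calculated length 2.19 Å. The saddle point is early, judged by how far the bond changes have come.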